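How high is the barrier when a urea nitrogen, tied into a ring, swings its two ring neighbours past the carbonyl oxygen? We put the molecule on the board: `c1c([C@H]2c3c(c(c(C)cc3)C)[CH2:6][N:7]([CH2:2]2)[C:4](=[O:5])[N:3]2CCCC[CH2:1]2)cccc1`. We read it outward from C4, which carries O5 and two nitrogens. N3 belongs to a piperidine ring, and C1 is one of its ring carbons. N7 belongs to a second six-membered ring, fused to a benzene ring that bears two methyl groups. No bond forms or breaks: this is a turn about the carbon-nitrogen bond in a urea. The moving part is C4-N7, and the groups that travel with N7 are its ring neighbours, C6 and C2. These two differ: C6 is a methylene bonded to the benzene ring, while C2 is a methylene bonded to the ring carbon that holds the phenyl group. Behind the energies and coordinates stands OrbMol v2, a neural network potential.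

The drawing leaves several things open, and we list them on the board. Which neighbour of N7 faces O5 at each end of the motion? How far round has each one gone at the top? Does C4-N7 stretch on the way? Does N7 keep its three bonds level, or does it fold? Do C4-O5 and the other urea bond, C4-N3, respond? What does the piperidine end do meanwhile?

We begin with the two ends. In the starting form C6 stands on the side of O5, and in the final form C2 does. Now we follow the angles round. The dihedral angle O5-C4-N7-C6 reads 72° at the top of the barrier, against about 5° in the starting form and about 160° in the final form. The dihedral angle O5-C4-N7-C2 runs from about -140° through -59° at the top of the barrier to about 0°. At the top of the barrier both groups on N7 lean toward O5, one on each face of the carbonyl plane.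

Next we turn to the bonds at the carbonyl carbon. C4-N7 is 1.39 Å in the starting form, 1.43 Å at the top of the barrier and 1.38 Å in the final form. C4-O5 is 1.22 Å at all three points. At the top of the barrier C4-N3 is 1.36 Å; it is 1.38 Å in the starting form and 1.40 Å in the final form. On the piperidine side, we note another angle. The twist about C4-N3 (zero when flat) moves from about 10° through about 5° at the top of the barrier to about 15°. We finish the shape with N7 itself. In the starting form the sum of the three bond angles at N7 is 351°, at the top of the barrier about 340°, in the final form 358°.

Now we write the energies beside the shape. Barriers count from the starting minimum, in gas-phase electronic energy. The turn costs a barrier of 13.4 kcal/mol. The path was traced from a single initial conformer. Counted from the start, the final form is 1.8 kcal/mol higher, leaving a barrier of 11.6 kcal/mol for the way back. OrbMol v2 mimics ωB97M-V in def2-TZVPD. We add one last note on the route we have walked. Just one of the two paths over the top was followed.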